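Start with the groups on the reacting atoms, and read them off the drawing: `COC(=O)[C:6]([C:3](CC#N)=[CH2:5])=[N+:9]=[N-:4]>>COC(=O)[C:6]1=[C:3](CC#N)[CH2:5][N:4]=[N:9]1`. What sits on C6? C6 is the diazo carbon, and besides N9 and C3 it carries the methyl ester group, attached through its carbonyl carbon. And what sits on C3? Besides C6 and C5, C3 carries a methylene group that ends in the cyano group, so the cyano carbon stands two bonds away from C3. What about C5? C5 is a bare methylene end: two hydrogens, no substituent, and a double bond to C3. The two nitrogens carry no group at all. In the reactant, N9 is the inner nitrogen, with the formal plus charge, and N4 is the terminal one, with the formal minus charge.

The step drawn here, read from left to right, is a 1,5-electrocyclisation of a vinyldiazo compound to a 3H-pyrazole.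

Now take the step bond by bond. Which atoms take part? Follow the chain C5, C3, C6, N9, N4 in the reactant `[CH2:5]=[C:3](CC#N)[C:6](=[N+:9]=[N-:4])C(=O)OC`, and you see that its two ends are C5 and N4. What joins them? C5-N4 forms, and this is the one new bond in the drawing; no bond breaks. The open chain closes, so the product `COC(=O)[C:6]1=[C:3](CC#N)[CH2:5][N:4]=[N:9]1` holds a five-membered ring. What happens to the double bonds of the carbon chain? C5-C3 drops to a single bond, and C3-C6 rises to a double bond, while the adjoining C6-N9 drops to a single bond. And the bond between the nitrogens? N9-N4 is drawn as a double bond on both sides of the arrow. The formal charges of the reactant are gone from the product as drawn.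

Where do the groups end up? The methyl ester group stays on C6, which is now a ring carbon bonded to N9 and C3. The methylene group with its cyano group stays on C3, the other carbon of the ring double bond. C5 is now the ring methylene between C3 and N4, and it still carries its two hydrogens.

Counted from the minimum at the reactant end of the path, the energies are electronic, at B3LYP-D3(BJ)/def2-SVP in the gas phase; how far a bond has come is measured by the share made of its change in Wiberg bond order from end to end of the path. 27.6 kcal/mol up to the saddle point, -2.2 kcal/mol from end to end of the path. The saddle point in numbers: C5-N4 2.13 Å (bond order 0.47). 42%: so far the forming bond has come at the saddle point; over 58 steps of the class, computed alike, the median is 41%, and the middle eight tenths run from 38% to 43%: this step lies at the upper edge of that span. Halved at the median of their reaction energies, -2.4 kcal/mol, these steps show a median of 40% at the saddle points of the half with the lower reaction energies and of 42% in the other half: in this class the bonds have come less far at the saddle points of the steps with the lower reaction energies; this step is of the half with the higher reaction energies. Beside two other classes computed alike, from the most downhill on, each with its median reaction energy and the median of how far the bonds have come at its saddle points: 258 steps of the kind a 1,3-dipolar cycloaddition of an azomethine ylide to an alkene: -43.0 kcal/mol, 27%; 2,117 steps of the kind a Claisen-type [3,3]-sigmatropic rearrangement of an allyl vinyl or allyl aryl ether, sulfide or amine: -16.3 kcal/mol, 44%; this step's own class, 58 steps: -2.4 kcal/mol, 41%. At the more reliable ωB97M-V/def2-TZVP the median reaction energy for this step's class would be about -9 kcal/mol in place of -2.4 kcal/mol. At ωB97M-V/def2-TZVP the median reaction energy for the 1,3-dipolar cycloaddition of an azomethine ylide to an alkene would be about -52 kcal/mol in place of -43.0 kcal/mol.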